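In `CS[C:2]([O:5][CH2:9][C:1](c1ccccn1)=[CH2:7])=[S:8]>>CS[C:2](=[O:5])[S:8][CH2:7][C:1](c1ccccn1)=[CH2:9]`, S8-C7 has to form and O5-C9 has to break. The starting molecule is a xanthate ester: C2 carries a methylthio group, a double bond to the sulfur S8 and a single bond to the oxygen O5. O5 leads on to the methylene carbon C9, and C9 sits on C1, the middle carbon of an allyl unit. C1 bears a pyridine ring, joined through the ring carbon next to the ring nitrogen, and a double bond to the terminal methylene carbon C7. The reacting atoms S8, C2, O5, C9, C1 and C7 form a ring of six atoms at the saddle point, in the boat shape. On the sulfur side of that ring, C2-O5 rises to a double bond and S8-C2 drops to a single bond. On the allyl side, C1-C7 drops to a single bond and C9-C1 rises to a double bond. The product is a dithiocarbonate: C2 now bears a carbonyl oxygen and two sulfur atoms, C7 is a methylene carbon tied to S8, and C9 is the new terminal methylene on C1.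

Of this reaction's class 31 reactions are computed by us and summarised on a card (the numbers of one class's reactions, counted together); each is, as drawn, a [3,3] rearrangement of an O-allylic thiono compound to the S-allylic thiolo compound, drawn as one step; without exception they start from an O-allylic S-methyl xanthate, N,N-dimethylthionocarbamate, O-methyl thionocarbonate or thionoacetate whose allyl part bears one group, an aromatic ring, on the middle carbon, an O-allyl S-aryl xanthate, or an O-allyl thionoester with an aromatic ring on the thiocarbonyl carbon; for each the path counted is the one that passes through a boat-shaped saddle point. All energies here are electronic, at ωB97M-V/def2-TZVP//B3LYP-D3(BJ)/def2-SVP in the gas phase, and a barrier is measured from the minimum at the reactant end of the path. The card's barriers: median 29.6 kcal/mol; eight in ten from 27.4 kcal/mol to 32.3 kcal/mol. As an estimate for a member left out, the median of the others has a mean absolute error of 1.4 kcal/mol; for 61% of the members it lies within two kcal/mol. This reaction's own estimate, made without it, is 29.6 kcal/mol. This reaction's calculated barrier is 27.5 kcal/mol. This reaction's barrier falls at the lower edge of the span of eight of ten of the card's barriers, within 0.1 kcal/mol of that end. The estimate stands 2.1 kcal/mol too high, which is larger than the 1.4 kcal/mol that the card errs by on the mean. At the saddle point, S8-C7 spans 2.49 Å to 2.61 Å over the card's middle eight tenths, is estimated at 2.55 Å and calculated at 2.52 Å; O5-C9 spans 1.84 Å to 1.91 Å over the card's middle eight tenths, is estimated at 1.89 Å and calculated at 1.86 Å.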